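The bonds to be made and broken stand in the labelled reaction `COc1cccc([N+:2](=[CH2:9])[CH-:8]/[CH:1]=[CH:3]/C)c1>>COc1cccc([N:2]2[CH2:9][C@H:3](C)[CH:1]=[CH:8]2)c1`. C9-C3 forms, and it is the one new bond that joins two atoms that were apart in the reactant. N2-C9 drops to a single bond, C1-C3 drops to a single bond, and C8-C1 rises to a double bond. No bond of the reactant is drawn as gone from the product. The reactant carries formal charges, a positive one on N2 and a negative one on C8, and the product as drawn carries none. The methyl group stands on C3 and the methoxy-substituted aryl group stands on N2, at both ends of the reaction. The product as drawn holds a five-membered ring with one nitrogen in it. The path therefore joins a charged open chain to a neutral ring.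

As drawn, from left to right, this step is a 1,5-electrocyclisation of a C-vinyl azomethine ylide.

Three questions are open. How high is the saddle point that separates these two structures? How far does that height move when the kind of energy changes? Where does the path end, counted from its start?

The height of the path has to come from the calculation. To place the first number, the level is ωB97M-V/def2-TZVP//B3LYP-D3(BJ)/def2-SVP in the gas phase, the energies are given in electronic energy and a barrier is counted from the reactant at its lowest located minimum, unless something else is named. The saddle point of this step presents a 7.9 kcal/mol barrier at ωB97M-V/def2-TZVP//B3LYP-D3(BJ)/def2-SVP in the gas phase, in electronic energy, above the reactant at its lowest located minimum. This figure is one quotation of the height, and the same saddle point carries others.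

The sequence starts from that bare electronic energy and goes one term at a time. The first correction brings an 8.1 kcal/mol barrier at ωB97M-V/def2-TZVP//B3LYP-D3(BJ)/def2-SVP in the gas phase, in electronic energy with zero-point energy, above the reactant at its lowest located minimum. The next kind in the sequence gives a 7.5 kcal/mol barrier at ωB97M-V/def2-TZVP//B3LYP-D3(BJ)/def2-SVP in the gas phase, in enthalpy, above the reactant at its lowest located minimum. The free energy then comes as an 8.8 kcal/mol barrier at ωB97M-V/def2-TZVP//B3LYP-D3(BJ)/def2-SVP in the gas phase, in free energy (harmonic, 1 atm), above the reactant at its lowest located minimum. The treatment of the low modes is the next thing to vary, and that variation yields an 8.8 kcal/mol barrier at ωB97M-V/def2-TZVP//B3LYP-D3(BJ)/def2-SVP in the gas phase, in free energy (low modes after Grimme, 1 atm), above the reactant at its lowest located minimum.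

For dissolved species, the standard state of a free energy is the reference concentration at which every species is counted. The change of reference leaves an 8.8 kcal/mol barrier at ωB97M-V/def2-TZVP//B3LYP-D3(BJ)/def2-SVP in the gas phase, in free energy (harmonic, 1 M), above the reactant at its lowest located minimum and an 8.8 kcal/mol barrier at ωB97M-V/def2-TZVP//B3LYP-D3(BJ)/def2-SVP in the gas phase, in free energy (low modes after Grimme, 1 M), above the reactant at its lowest located minimum.

The same comparison can also be put as a shift of the barrier. Going from electronic energy to enthalpy at B3LYP-D3(BJ)/def2-SVP in the gas phase moves the barrier, counted from the reactant at its lowest located minimum, by 0.4 kcal/mol: the two values count as about the same. Going from electronic energy to free energy (harmonic, 1 atm) at B3LYP-D3(BJ)/def2-SVP in the gas phase moves the barrier, counted from the reactant at its lowest located minimum, by 0.9 kcal/mol: the two values count as about the same.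

What remains is the end of the path. The step closes with a -48.8 kcal/mol reaction energy at ωB97M-V/def2-TZVP//B3LYP-D3(BJ)/def2-SVP in the gas phase, in electronic energy, between the minima at the two ends of the path. The path also shows a -42.3 kcal/mol reaction energy at B3LYP-D3(BJ)/def2-SVP in the gas phase, in electronic energy, between the minima at the two ends of the path.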